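`C[N@@+:5](c1ccccc1)([CH2:1][C:6]#[CH:2])[O-:4]>>C[N:5](c1ccccc1)[O:4][CH:2]=[C:6]=[CH2:1]`

`COC(=O)C[N@@+:5](C)([CH2:1][C:6]#[CH:2])[O-:4]>>COC(=O)C[N:5](C)[O:4][CH:2]=[C:6]=[CH2:1]`

Read from left to right, both reactions drawn here are of one class: each is a [2,3] shift of propargylamine N-oxides to O-allenyl hydroxylamines.

The one change between the two structures is the group on N5: a phenyl ring in the phenyl member, a methylene carrying a methyl ester in the (methoxycarbonyl)methyl member. That group is bonded straight to N5, and N5 is one end of a bond that breaks, so the change sits directly on a reacting atom. The atoms of the group itself take no part in the bond changes. Everything else is shared. Each starting molecule is a tertiary amine oxide: N5 carries a formal plus charge, O4 a formal minus charge, and N5 also bears a methyl group and a propargyl chain through C1. Along that chain, C1 is a methylene joined to C6, and C6 is triple-bonded to the terminal carbon C2. In both reactions the new bond C2-O4 forms and C1-N5 breaks. C2-C6 drops to a double bond and C6-C1 rises to a double bond. The bond between nitrogen and oxygen stays in place. Each product is a neutral hydroxylamine in which N5 keeps its methyl and its varied group, and O4 bears an allenyl unit, C2, C6 and C1 in a row, with C1 as the methylene end.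

No lower barrier is named where the two lie within 1.0 kcal/mol; all barriers here are electronic energies from one level, B3LYP-D3(BJ)/def2-SVP; the energies in both media rest on the geometries optimised in the gas phase; the two barriers have the same kind of zero: the reactant at its lowest located minimum.

In the gas phase the barrier is 12.6 kcal/mol for the phenyl member and 15.8 kcal/mol for the (methoxycarbonyl)methyl member: the two lie 3.2 kcal/mol apart, and the phenyl member has the lower barrier.

In a conductor-like polarizable continuum model of toluene the calculation gives 13.9 kcal/mol for the phenyl member and 17.3 kcal/mol for the (methoxycarbonyl)methyl member: the two lie 3.4 kcal/mol apart, and the phenyl member has the lower barrier.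

The barriers move by +1.3 kcal/mol for the phenyl member and by +1.5 kcal/mol for the (methoxycarbonyl)methyl member between the gas phase and the conductor-like model of toluene; taken as the (methoxycarbonyl)methyl member's barrier less the phenyl member's, the gap is +3.2 kcal/mol in the gas phase and +3.4 kcal/mol in the conductor-like model of toluene, a move of 0.2 kcal/mol.

Over 46 counted pairs, made of 36 reactions of this class, a single barrier moves by a median of 1.6 kcal/mol, the gap of a pair by a median of 0.2 kcal/mol, signs left aside; eight of ten gaps stay within 0.4 kcal/mol; 18 of the pairs have a gap that is called in the gas phase: in the conductor-like model of toluene the order is kept in 15 of these, turned round in none and too close to call in 3; this pair is one of those counted.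

Should a further pair of this class come up, the gap in the gas phase carries over to the conductor-like model of toluene as it is, within 0.4 kcal/mol in eight cases of ten; a single barrier is another matter: its median move, 1.6 kcal/mol, is at least twice the gap's, 0.2 kcal/mol; how true the continuum model is lies outside these numbers.

For this pair the gap's move is 0.2 kcal/mol: within the 0.4 kcal/mol that covers eight cases of ten; the pair's order holds: the phenyl member has the lower barrier in the gas phase and in the conductor-like model of toluene.

How often such an estimate holds was counted on some computed cases of the class; for further cases it may hold less often.

B3LYP-D3(BJ)/def2-SVP puts the gas-phase barriers too low: on the same geometries ωB97M-V/def2-TZVP gives 22.6 kcal/mol for the phenyl member and 24.6 kcal/mol for the (methoxycarbonyl)methyl member.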